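`N#CC[N:7]=[N+:5]=[N-:6].C[C:2](C=O)=[CH2:4]>>C[C@:2]1(C=O)[N:7](CC#N)[N:5]=[N:6][CH2:4]1`

`N#CC[N:7]=[N+:5]=[N-:6].C[C:2](C)=[CH2:4]>>C[C:2]1(C)[N:7](CC#N)[N:5]=[N:6][CH2:4]1`

The two reactions shown share their class: either one, taken from left to right as drawn, is a 1,3-dipolar cycloaddition of an azide to an alkene.

One group separates the two structures: the formyl member has a formyl group where the methyl member has a second methyl group. On the left-hand side of each reaction stand two separate molecules. One, common to both members, is an azide with the nitrogen chain N7, N5, N6 and a cyanomethyl group on N7. The other is an alkene with the double bond C2-C4, in which C4 is a terminal methylene carbon and C2 bears a methyl group besides the varied group. On the right-hand side of each reaction stands a single molecule, a ring of five atoms running C2, N7, N5, N6, C4. This ring has two bonds that the left-hand side lacks: N7-C2 and N6-C4 are new bonds. C2-C4 drops to a single bond, and N7-N5 drops to a single bond. The varied group sits on C2, an atom whose bonds change, on both sides of the reaction: in the alkene it is attached to a carbon of the double bond, and in the ring to the carbon bonded to N7.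

The four numbers rest on the structures optimised at B3LYP-D3(BJ)/def2-SVP; the four reaction energies are electronic energies, computed for the gas phase; both reaction energies are defined alike: the difference between the separate, relaxed molecules of the two sides, with the left-hand side subtracted; which member has the lower, that is the more negative, reaction energy is said only for differences above 1.0 kcal/mol.

For the reaction energy at B3LYP-D3(BJ)/def2-SVP the calculation returns -25.5 kcal/mol for the formyl member and -30.1 kcal/mol for the methyl member; the methyl member's reaction energy is the lower of the two, by 4.6 kcal/mol.

The formyl member has a reaction energy of -18.3 kcal/mol at B3LYP-D3(BJ)/def2-TZVP, the methyl member one of -23.0 kcal/mol: a difference of 4.7 kcal/mol, and the methyl member lies lower.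

The methyl member's reaction energy less the formyl member's equals the energy of an exchange on paper, in which the methyl member's reaction runs forwards and the formyl member's backwards.

Putting B3LYP-D3(BJ)/def2-TZVP in place of B3LYP-D3(BJ)/def2-SVP shifts the formyl member's reaction energy by +7.2 kcal/mol and the methyl member's by +7.1 kcal/mol: the difference goes from -4.6 kcal/mol to -4.7 kcal/mol, a change of 0.1 kcal/mol.

For this class the count runs over 490 pairs, which draw on 505 reactions: signs aside, the median is 6.8 kcal/mol for a reaction energy's shift and 0.4 kcal/mol for a difference's change, and 0.9 kcal/mol bounds the change in eight pairs out of ten; a lower member is named at B3LYP-D3(BJ)/def2-SVP in 350 pairs; at B3LYP-D3(BJ)/def2-TZVP that member stays lower in 299, gives way in 1, and the call is too close in 50; that count includes this pair.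

On a further pair from this class, carry the difference at B3LYP-D3(BJ)/def2-SVP over unchanged; eight times out of ten the difference at B3LYP-D3(BJ)/def2-TZVP lies within 0.9 kcal/mol of that; in 299 of the 350 ranked pairs the lower member stays the same; one reaction energy alone shifts by 6.8 kcal/mol in the median, at least double the 0.4 kcal/mol of a difference; the 0.9 kcal/mol reflects how the differences scatter, not how accurate either level is.

The rule, applied to this pair, misses by 0.1 kcal/mol, within the 0.9 kcal/mol allowed; and the methyl member keeps the lower reaction energy from B3LYP-D3(BJ)/def2-SVP to B3LYP-D3(BJ)/def2-TZVP.

How often such an estimate holds was counted on some computed cases of the class; for further cases it may hold less often.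

B3LYP-D3(BJ)/def2-TZVP puts the reaction energies too high: on the same geometries ωB97M-V/def2-TZVP gives -28.5 kcal/mol for the formyl member and -32.7 kcal/mol for the methyl member.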